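Student: What happens when these two molecules meet in `[CH:2]#[N+:4][NH-:1].C1CC[C:5](C2CC2)=[CH:6]C1>>C1CC[C@:5]2(C3CC3)[CH:2]=[N:4][NH:1][C@@H:6]2C1`, and how high is the climb?

Tutor: Start with what sits on the atoms that react. On the left, C2 is a terminal carbon with one hydrogen, triple-bonded to the positively charged N4. N4 is joined to N1, which carries one hydrogen and the negative charge. In the other molecule, C5 and C6 are joined by the double bond of a six-membered ring. C5 carries a cyclopropyl group and a ring carbon, and C6 carries one hydrogen and a ring carbon.

The step drawn here, read from left to right, is a 1,3-dipolar cycloaddition of a nitrile imine to an alkene. Partner A is `[CH:2]#[N+:4][NH-:1]`, which bears N1, C2 and N4, and partner B is `[CH:6]1=[C:5](C2CC2)CCCC1`, which bears C5 and C6. Two bonds form: C2-C5 and N1-C6. C5-C6 drops to a single bond, and C2-N4 is drawn triple on the left and double on the right. The new five-membered ring shares C5 and C6 with the six-membered ring.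

One convention before we go on: charges are IAO charges and bond orders are Wiberg bond orders in the IAO basis, at B3LYP-D3(BJ)/def2-SVP.

What would one expect from the drawing alone? The forecaster reasoned that bond formation at C5 should lag, since C5 would have to become a quaternary centre. It reasoned that N1 should close more readily on the less substituted carbon C6. The forecaster argued that a nitrogen-carbon bond would be shorter at full length than a carbon-carbon bond, so N1-C6 should be the shorter distance at the transition state and the further along. The forecaster judged that this alkene would react less readily than a terminal one, and it expected the ring fusion to add to the climb from the complex.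

Now to the saddle point itself. It has a single imaginary frequency of 403i cm-1, and the reacting atoms there form a ring of five atoms. The optimised structure has C2-C5 at 2.21 Å and N1-C6 at 2.47 Å at the transition state. The forecast of 2.32 Å for C2-C5 was 0.11 Å too long, which counts as a hit. At the nitrogen end, the forecast of 2.10 Å for N1-C6 was 0.37 Å too short.

How far has each forming bond come? C2-C5 has made 30% of its change in bond order, and N1-C6 has made 23% of its change in bond order. The two forming bonds have made 27% of their change in bond order on average. Within the partners, the calculation has a bond order of 1.56 for C5-C6, a bond order of 2.08 for C2-N4 and a bond order of 1.46 for N4-N1. The transition state is early, and along the path the bonds change in one stage. The blind forecast that N1-C6 would be further along than C2-C5 at the transition state has the numbers leaning against it: they put C2-C5 ahead, though not by enough on every measure for a firm call.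

So how high is the climb? Energies are given in free energy (low modes after Grimme, 1 M) at ωB97M-V/def2-TZVP//B3LYP-D3(BJ)/def2-SVP in the gas phase and a barrier is counted from the complex of the two partners, unless something else is named. The calculation gives a barrier of 18.8 kcal/mol above the complex of the two partners, in free energy (low modes after Grimme, 1 M) at ωB97M-V/def2-TZVP//B3LYP-D3(BJ)/def2-SVP in the gas phase. The blind forecast of 15.0 kcal/mol for the barrier in free energy (low modes after Grimme, 1 M) above the complex of the two partners at ωB97M-V/def2-TZVP//B3LYP-D3(BJ)/def2-SVP in the gas phase was 3.8 kcal/mol too low.

What does it cost to bend each partner into shape? The 14.7 kcal/mol of electronic energy to distort partner A, the 7.3 kcal/mol of electronic energy to distort partner B and the electronic interaction energy of -14.2 kcal/mol between them add up to the barrier of 7.8 kcal/mol in electronic energy above the separated molecules at B3LYP-D3(BJ)/def2-SVP in the gas phase.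

And where does the step end? The calculation closes the path with a reaction energy that comes to -51.6 kcal/mol between the minima at the two ends of the path, in free energy (low modes after Grimme, 1 M) at ωB97M-V/def2-TZVP//B3LYP-D3(BJ)/def2-SVP in the gas phase.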